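Bonds to make in `C[N+:9](=[CH2:7])[N-:4]C(=O)C(F)(F)F.Cl[C:3]#[CH:5]>>C[N:9]1[CH2:7][C:3](Cl)=[CH:5][N:4]1C(=O)C(F)(F)F`: C7-C3 and N4-C5. As drawn, from left to right, this step is a 1,3-dipolar cycloaddition of an azomethine imine to an alkyne. The azomethine imine `[CH2:7]=[N+:9](C)[N-:4]C(=O)C(F)(F)F` offers C7, N9 and N4 as its three-atom unit. C7 is a methylene end, double-bonded to N9. N9 carries the formal positive charge and a methyl group. N4, bonded to N9, carries the formal negative charge and a trifluoroacetyl group, with the carbonyl carbon bonded directly to N4. The alkyne `[CH:5]#[C:3]Cl` has two different ends: C3 carries chlorine and C5 carries hydrogen. The pairing as drawn puts the chlorine-bearing carbon on the methylene carbon and the hydrogen-bearing carbon on the acylated nitrogen. C7-N9 drops to a single bond, and C3-C5 drops to a double bond. The product `CN1CC(Cl)=CN1C(=O)C(F)(F)F` is a ring of five atoms with both formal charges gone. Barriers are told in electronic energy, at B3LYP-D3(BJ)/def2-SVP; every barrier is taken from the separated molecules; nothing was optimised in a solvent model: the gas-phase geometries are kept, and the energy in such a model is computed on them as they are. For this step a barrier of 7.5 kcal/mol in the gas phase stands beside one of 11.3 kcal/mol in a conductor-like polarizable continuum model of acetonitrile; the shift with the change of medium is +3.8 kcal/mol. Among the steps counted for the class, 187 in all, the median shift of the barrier is +3.1 kcal/mol; eight of ten lie between +1.7 kcal/mol and +5.7 kcal/mol; this step, itself counted, lies within that span. Where a further step of this class comes in, add 3.1 kcal/mol to the value in the gas phase, and the result estimates that step's barrier in the conductor-like model of acetonitrile; the margin that goes with the estimate is 2.6 kcal/mol, the span's greatest distance from the median; such a margin leaves the continuum model's own error aside; with 2.6 kcal/mol of margin on 3.1 kcal/mol, eight cases of ten share the sign of the shift, while its size runs from +1.7 kcal/mol to +5.7 kcal/mol. Carried out on this step, the rule gives 7.5 kcal/mol plus 3.1 kcal/mol, that is 10.6 kcal/mol; the calculation in the conductor-like model of acetonitrile gives 11.3 kcal/mol; the gap, 0.7 kcal/mol, lies inside the margin; had nothing been added, 3.8 kcal/mol would lie between the two.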